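How does the hydrogen of the alcohol reach the outer oxygen of the carbonyl oxide, and how high is the barrier on the way?

Start with the bonds that have to be made and broken, and keep the drawn reaction in front of you: `C1C[C:5](=[O+:2][O-:4])C1.C1CC1C[OH:3]>>C1C[C:5]([O:2][OH:4])([O:3]CC2CC2)C1`. C5-O3 has to form, and O4-H3 has to form. O3-H3 breaks. C5-O2 drops to a single bond.

The step drawn here, read from left to right, is an addition of the O-H bond of a single water or alcohol molecule across a carbonyl oxide, computed in the gas phase.

Now take the drawing atom by atom. In the carbonyl oxide, C5 is double-bonded to O2, and O2 is bonded to O4. O2 carries the formal positive charge and O4 the formal negative charge. The ring of this partner has four carbon atoms. In the alcohol, O3 holds H3 on one side and a methylene group on the other. That methylene group hangs on a three-membered carbon ring. On the right of the arrow, C5 carries both O2 and O3 beside its two ring neighbours, O2 is singly bonded to O4, and O4 bears the former H3. The formal charges are gone on that side.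

With the structures clear, we can follow the path from the reactant end, one point at a time. Here the level is B3LYP-D3(BJ)/def2-SVP in the gas phase, energies are told in electronic energy and a barrier is measured from the complex of the two partners, save where something else is named. Bond orders are Wiberg bond orders in the IAO basis and charges are IAO charges.

Three bonds deserve your eye throughout: C5-O3, O4-H3 and O3-H3. 3% into the stretch of the path in which the bonds change, the electronic energy at B3LYP-D3(BJ)/def2-SVP in the gas phase stands at 3.2 kcal/mol above the complex of the two partners; C5-O3 is 2.29 Å long (bond order 0.13), O4-H3 is 1.74 Å long (0.14), O3-H3 is 1.00 Å long (0.74).

Where does the transition state lie? The transition state lies at 32% of the stretch of the path in which the bonds change.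

How high does it stand? The calculation finds a barrier of 5.2 kcal/mol in electronic energy above the complex of the two partners at B3LYP-D3(BJ)/def2-SVP in the gas phase. Beside it stands a barrier of 5.3 kcal/mol in electronic energy above the complex of the two partners at ωB97M-V/def2-TZVP//B3LYP-D3(BJ)/def2-SVP in the gas phase.

How far have the three drawn bonds changed at that point? At the transition state the three forming and breaking bonds stand, on average, at 25% of their change in bond order; under 40% counts as early and over 60% as late, so it is early; the per cent of the stretch measures something else, the place on the way.

The path has a single stage.

Do O4-H3 and O3-H3 change together or one after the other? Along the path O4-H3 and O3-H3 change together.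

Your hydrogen is H3: O4-H3 reaches half of its change at 42% of the stretch of the path in which the bonds change, and O3-H3 reaches half of its change at 43% of that stretch. At the carbon, C5-O3 reaches half of its change at 42% of that stretch.

Return once more to C5-O3, O4-H3 and O3-H3. 98% into the stretch of the path in which the bonds change, the electronic energy at B3LYP-D3(BJ)/def2-SVP in the gas phase stands at 29.5 kcal/mol below the complex of the two partners; C5-O3 is 1.43 Å long (bond order 0.94), O4-H3 is 0.98 Å long (0.80), O3-H3 is 1.89 Å long (0.06).

The point at 98% of that stretch is not the path's end: its energy stands 4.0 kcal/mol above the minimum at the product end of the path. The step comes out with a -33.5 kcal/mol reaction energy in electronic energy between the minima at the two ends of the path at B3LYP-D3(BJ)/def2-SVP in the gas phase.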